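`C1CC1[N+:4](=[CH2:6])[O-:2].C1[CH:7]=[CH:5]1`

Two bonds have to form here: C6-C7 and O2-C5. C6-N4 drops to a single bond. C7-C5 drops to a single bond. No bond breaks outright. I keep the partners straight: C7 bonds to C6, and C5 bonds to O2. As drawn, N4 carries a plus charge and O2 a minus charge, and both are neutral in the product. I take the cyclopropyl member as my drawing: `C1CC1[N+:4](=[CH2:6])[O-:2].C1[CH:7]=[CH:5]1>>C1CC1[N:4]1[CH2:6][C@H:7]2C[C@H:5]2[O:2]1`.

The small partner is `[CH:5]1=[CH:7]C1`, a ring of three as drawn, and C7 and C5 are its two doubly bonded carbons. In the product, a ring of five shares C7-C5 with that ring of three. In all five members, the reacting atoms form a ring of five atoms at the transition state: C6, C7, C5, O2 and N4.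

What differs is the group on N4. I write the five starting molecules out: `[CH2:6]=[N+:4]([O-:2])C1CC1` is the cyclopropyl member, `[CH2:6]=[N+:4]([O-:2])CC` the ethyl member, and `[CH2:6]=[N+:4]([O-:2])CC(=O)OC` the (methoxycarbonyl)methyl member. Then come `[CH2:6]=[N+:4]([O-:2])c1ccccc1`, the phenyl member, and `C=CC[N+:4](=[CH2:6])[O-:2]`, the allyl member. N4 is itself a reacting atom, and each group stands directly on it, outside the new ring. C6 and O2 carry the same things throughout.

I can sort the groups by the atom bonded to N4. Cyclopropyl and phenyl reach N4 through a ring carbon. The ring of the first has three carbons and the ring of the second has six. Ethyl, allyl and (methoxycarbonyl)methyl reach N4 through a methylene carbon. Among these three, the carbonyl carbon of the ester group and the inner alkene carbon of the allyl group each stand two bonds from N4.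

How high is the climb to the transition state in each member? For the energies I fix the ground: the level is ωB97M-V/def2-TZVP//B3LYP-D3(BJ)/def2-SVP in the gas phase and the energies are given in electronic energy, unless something else is named; a barrier is counted from the separated molecules. The members are compared by their endo transition states, and the exo ones are left out. The computed barriers stand in rising order of the barrier in electronic energy above the separated molecules at ωB97M-V/def2-TZVP//B3LYP-D3(BJ)/def2-SVP in the gas phase: the phenyl member, 3.2 kcal/mol; the (methoxycarbonyl)methyl member, 5.1 kcal/mol; the allyl member, 6.3 kcal/mol, and the ethyl member, 6.5 kcal/mol, and the cyclopropyl member, 6.7 kcal/mol, about the same.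

Now I ask about one quantity at a time. I start with the energy of the whole step, from the separate molecules to the fused product. The computed values stand in rising order of the reaction energy in electronic energy between the separate, relaxed molecules of the two sides at ωB97M-V/def2-TZVP//B3LYP-D3(BJ)/def2-SVP in the gas phase: the phenyl member, -63.1 kcal/mol; the (methoxycarbonyl)methyl member, -61.6 kcal/mol; the allyl member, -59.8 kcal/mol, and the cyclopropyl member, -59.2 kcal/mol, and the ethyl member, -58.9 kcal/mol, about the same.

Does the reaction energy go along with the barrier here?

Among the five members, in every pair that differs in both, the lower barrier in electronic energy above the separated molecules at ωB97M-V/def2-TZVP//B3LYP-D3(BJ)/def2-SVP in the gas phase goes with the lower reaction energy between the separate, relaxed molecules of the two sides.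

Now I turn to the transition state itself. For anything on bond progress and charges, I take this convention: the bond orders are of Wiberg's kind, in the IAO basis and the charges are IAO charges, at B3LYP-D3(BJ)/def2-SVP. On the place along the path, the transition state is early in all five members.

I take the new bond at C6 now. The optimised structures have a C6-C7 distance of 2.34 Å at the transition state of the phenyl member and a C6-C7 distance of 2.29 Å at the transition state of the (methoxycarbonyl)methyl member. The remaining three have a C6-C7 distance of 2.26 Å at the transition state of the ethyl member, a C6-C7 distance of 2.26 Å at the transition state of the allyl member and a C6-C7 distance of 2.23 Å at the transition state of the cyclopropyl member.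

Does the C6-C7 distance at the transition state go along with the barrier?

Among the five members, in every pair that differs in both, the lower barrier in electronic energy above the separated molecules at ωB97M-V/def2-TZVP//B3LYP-D3(BJ)/def2-SVP in the gas phase goes with the longer C6-C7 distance at the transition state; in two further pairs the barrier differs though that distance does not.

Now I take the other new bond, O2-C5. Its lengths stand in rising order of the length of O2-C5 at the transition state: the allyl member, 2.22 Å, and the ethyl member, 2.22 Å, and the (methoxycarbonyl)methyl member, 2.23 Å, and the cyclopropyl member, 2.24 Å, about the same; the phenyl member, 2.29 Å.

Within one member, how do the two new bonds compare? C6-C7 and O2-C5 are about equally far along at the transition state of the ethyl member, and C6-C7 and O2-C5 are about equally far along at the transition state of the allyl member. Likewise, C6-C7 and O2-C5 are about equally far along at the transition state of the (methoxycarbonyl)methyl member, and C6-C7 and O2-C5 are about equally far along at the transition state of the phenyl member. For the cyclopropyl member, I set down lengths of 2.23 Å for C6-C7 and 2.24 Å for O2-C5 at the transition state of the cyclopropyl member.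

I still have the charges on the atoms of the new bonds to read. I begin with the oxygen. At O2 the calculation has O2 with a charge of -0.45 e and O2 with a charge of -0.45 e at the transition state of the phenyl member. The remaining members have O2 with a charge of -0.44 e at the transition state of the ethyl member, O2 with a charge of -0.44 e at the transition state of the allyl member and O2 with a charge of -0.44 e at the transition state of the (methoxycarbonyl)methyl member.

Its partner carbon comes next. The structures give C5 with a charge of -0.10 e at the transition state of the cyclopropyl member and C5 with a charge of -0.09 e at the transition state of the phenyl member. The remaining three give C5 with a charge of -0.10 e at the transition state of the ethyl member, C5 with a charge of -0.10 e at the transition state of the allyl member and C5 with a charge of -0.09 e at the transition state of the (methoxycarbonyl)methyl member.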